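How far does the barrier of this step differ from one level of theory to another?

Let us begin with the bonds that have to be made and broken in `O=[S@:6](C(F)(F)F)[O:5][CH2:1][C:2](Cl)=[CH2:9]>>O=[S:6](C(F)(F)F)([CH2:9][C:2](Cl)=[CH2:1])=[O:5]`: C9-S6 forms and C1-O5 breaks. Read the two sides carefully. On the left, O5 links S6 to the methylene carbon C1, C2 bears the chlorine, and C9 is the methylene end of the carbon-carbon double bond. S6 also carries the trifluoromethyl group and a doubly bonded oxygen. On the right, S6 is joined to C9, and C1 is the methylene end. So C2-C1 rises to a double bond, C9-C2 drops to a single bond, and O5-S6 rises to a double bond. The step drawn here, read from left to right, is a [2,3] rearrangement of an allyl sulfinate to an allyl sulfone.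

At the saddle point the reacting atoms form a ring of five atoms. That saddle point and the minima on both sides were optimised at B3LYP-D3(BJ)/def2-SVP in the gas phase, and every other level in this answer is a single point on those geometries. Two questions are open. What does going from the geometry's own level to each of the others do to the barrier? And what does the reaction energy come to at each level?

For the energies, what follows is electronic energy at B3LYP-D3(BJ)/def2-SVP in the gas phase, with each barrier counted from the reactant at its lowest located minimum, wherever nothing else is named. Take the shifts now, with the other levels in alphabetical order of their names. To begin with, with B3LYP-D3(BJ)/def2-SVP as the reference, B3LYP/6-31G(d)//B3LYP-D3(BJ)/def2-SVP gives a barrier, counted from the reactant at its lowest located minimum, that is 2.5 kcal/mol lower, in electronic energy in the gas phase. Next, with B3LYP-D3(BJ)/def2-SVP as the reference, M06-2X/def2-TZVP//B3LYP-D3(BJ)/def2-SVP gives a barrier, counted from the reactant at its lowest located minimum, that is 1.5 kcal/mol higher, in electronic energy in the gas phase. Then, with B3LYP-D3(BJ)/def2-SVP as the reference, PBE0-D3(BJ)/def2-SVP//B3LYP-D3(BJ)/def2-SVP gives a barrier, counted from the reactant at its lowest located minimum, that is 1.3 kcal/mol higher, in electronic energy in the gas phase. The fourth name brings us here: with B3LYP-D3(BJ)/def2-SVP as the reference, ωB97M-V/def2-TZVP//B3LYP-D3(BJ)/def2-SVP moves the barrier, counted from the reactant at its lowest located minimum, by no more than 0.4 kcal/mol, in electronic energy in the gas phase: the two values count as about the same. Finally, with B3LYP-D3(BJ)/def2-SVP as the reference, ωB97X-D/6-311+G(d,p)//B3LYP-D3(BJ)/def2-SVP gives a barrier, counted from the reactant at its lowest located minimum, that is 1.7 kcal/mol higher, in electronic energy in the gas phase.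

What are the barriers themselves? Keeping the same order of levels, and opening with the geometry's own, with the saddle point and the minima on both sides kept as optimised at B3LYP-D3(BJ)/def2-SVP, the barrier in electronic energy above the reactant at its lowest located minimum in the gas phase comes to 38.8 kcal/mol at B3LYP-D3(BJ)/def2-SVP, 36.3 kcal/mol at B3LYP/6-31G(d), 40.3 kcal/mol at M06-2X/def2-TZVP, 40.1 kcal/mol at PBE0-D3(BJ)/def2-SVP, 38.4 kcal/mol at ωB97M-V/def2-TZVP and 40.5 kcal/mol at ωB97X-D/6-311+G(d,p).

Now the reaction energies, in that order again. Set the product `C=C(Cl)CS(=O)(=O)C(F)(F)F` against the reactant `C=C(Cl)CO[S@](=O)C(F)(F)F`, and the calculation arrives at a 7.8 kcal/mol reaction energy in electronic energy between the reactant and the product, each at its lowest located minimum at B3LYP-D3(BJ)/def2-SVP in the gas phase. Next on the list stands a 5.3 kcal/mol reaction energy in electronic energy between the reactant and the product, each at its lowest located minimum at B3LYP/6-31G(d)//B3LYP-D3(BJ)/def2-SVP in the gas phase. The list goes on with a -3.2 kcal/mol reaction energy in electronic energy between the reactant and the product, each at its lowest located minimum at M06-2X/def2-TZVP//B3LYP-D3(BJ)/def2-SVP in the gas phase. Then comes a 3.9 kcal/mol reaction energy in electronic energy between the reactant and the product, each at its lowest located minimum at PBE0-D3(BJ)/def2-SVP//B3LYP-D3(BJ)/def2-SVP in the gas phase. The fifth entry is a -5.6 kcal/mol reaction energy in electronic energy between the reactant and the product, each at its lowest located minimum at ωB97M-V/def2-TZVP//B3LYP-D3(BJ)/def2-SVP in the gas phase. The list closes with a 3.2 kcal/mol reaction energy in electronic energy between the reactant and the product, each at its lowest located minimum at ωB97X-D/6-311+G(d,p)//B3LYP-D3(BJ)/def2-SVP in the gas phase.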